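`CC(C)C[CH2:8][c:2]1[n:4][o:6][c:3](=O)[o:1]1>>CC(C)C[CH2:8][N:4]=[C:2]=[O:1].O=[C:3]=[O:6]`

`CCC(=O)[CH2:8][c:2]1[n:4][o:6][c:3](=O)[o:1]1>>CCC(=O)[CH2:8][N:4]=[C:2]=[O:1].O=[C:3]=[O:6]`

Each of the two reactions drawn here, read from left to right, is a loss of carbon dioxide from a dioxazolone to an isocyanate (the Lossen type).

Both the isobutyl member and the propanoyl member start from the same five-membered ring, which runs C2, N4, O6, C3, O1 and closes back on C2. C3 carries a carbonyl oxygen outside the ring, and C2 carries a methylene carbon, C8. In both members the C8-N4 bond forms, and three bonds break: C8-C2, N4-O6 and C3-O1. C2-O1 rises to a double bond, and so does O6-C3. The one group that is changed hangs on C8. In the isobutyl member, C8 carries an isobutyl group, joined through that group's own methylene carbon. In the propanoyl member, C8 carries a propanoyl group, with the group's carbonyl carbon bonded straight to C8. The changed group therefore sits on an atom that both gains and loses a bond, and it stays on that atom from reactant to product. Each member gives an isocyanate, with C8 now on N4 and the chain N4, C2, O1 joined by double bonds. The second product is the same for both members: carbon dioxide, made of C3, O6 and the carbonyl oxygen from C3.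

Either member's barrier starts from the reactant at its lowest located minimum; no lower barrier is named where the two lie within 1.0 kcal/mol; the kind of energy and the level stay the same throughout: electronic energy, at B3LYP-D3(BJ)/def2-SVP; the geometries come from the gas phase for both media.

The barriers in the gas phase are 39.2 kcal/mol for the isobutyl member and 37.8 kcal/mol for the propanoyl member: the propanoyl member has the lower barrier, by 1.4 kcal/mol.

In a conductor-like polarizable continuum model of acetonitrile the barrier is 40.3 kcal/mol for the isobutyl member and 40.4 kcal/mol for the propanoyl member, a gap of 0.1 kcal/mol: too close to call.

The isobutyl member's barrier moves by +1.1 kcal/mol from the gas phase to the conductor-like model of acetonitrile, the propanoyl member's by +2.6 kcal/mol; with its sign, as the propanoyl member's barrier less the isobutyl member's, the gap reads -1.4 kcal/mol and then +0.1 kcal/mol: a move of 1.5 kcal/mol.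

Taking the counted pairs of the class together, 269 pairs of 190 reactions, the sizes of the moves have these medians: 0.7 kcal/mol for a barrier, 0.4 kcal/mol for a gap; for eight of ten gaps the move is 0.9 kcal/mol or less; where the gap is called in the gas phase, in 63 pairs, the order holds in the conductor-like model of acetonitrile in 51, turns in none and is too close to call in 12; the count takes in this pair too.

With a further pair of the class in view, the gap in the conductor-like model of acetonitrile is estimated as the gap in the gas phase, plus or minus 0.9 kcal/mol in eight cases of ten; a barrier by itself moves by 0.7 kcal/mol in the median, more than a gap (0.4 kcal/mol) but less than twice as far; the 0.9 kcal/mol comes from the spread of the gaps' moves and says nothing of the error of the continuum model.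

For this pair the gap's move is 1.5 kcal/mol: beyond the 0.9 kcal/mol that covers eight cases of ten; the order of the two is called in the gas phase and too close to call in the conductor-like model of acetonitrile.

How often such an estimate holds was counted on some computed cases of the class; for further cases it may hold less often.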